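`c1ccc(-c2nc3ccn(Cc4cc[c:3]([Br:4])cc4)cc-3n2)cc1.[Cu:5]<-1([N:2]2CCCC2=[O:1])<-[NH](CC[NH:6]1C)C`

A: Next to Cu5 sit the lactam nitrogen N2, whose ring carries the carbonyl oxygen O1, and the amine nitrogens of a diamine chain, one of them holding H6.

B: The step reads: `c1ccc(-c2nc3ccn(Cc4cc[c:3]([Br:4])cc4)cc-3n2)cc1.[Cu:5]<-1([N:2]2CCCC2=[O:1])<-[NH](CC[NH:6]1C)C>>[Cu:5]<-1([N:2]2CCCC2=[O:1])([Br:4])(<-[NH:6](C)CC[NH]1C)[c:3]1ccc(Cn2cc3nc(-c4ccccc4)nc-3cc2)cc1`. Geometries and energies were produced by OrbMol v2, which is a neural network potential.

A: In the drawing an arrow marks a bond for which the ligand gives both electrons. The ligands on Cu5 at the start include dimethylethylenediamine and a deprotonated pyrrolidinone.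

B: Where does the aryl bromide stand, with its benzyl group on the fused ring system and the phenyl ring at the far end?

A: The two drawn molecules form a single complex at the start. At the start the aryl halide lies beside the complex and is not bound to Cu5, so the barrier holds its whole approach.

B: What happens to the aryl carbon C3?

A: As drawn, Cu5-C3 and Cu5-Br4 form, and C3-Br4 breaks. The step is the cleavage of an aryl-halogen bond at a neutral copper complex, an oxidative addition.

B: Now for the forecast, told in full.

A: The forecaster was given the structures, the type of step, the method and a remark on the start, and no number. The forecaster read Cu5 as a low-valent centre pushed mainly by the amidate nitrogen N2 and a little by the amine donors, yet still reluctant to part with electrons, and it judged the step costly. It took C3-Br4 for a strong aryl bond that the para benzylic group would help only a little. It supposed that the first minimum gained extra hold from contact between the amine hydrogens or the amide oxygen and the basic ring nitrogen of the heterocycle (mistakenly for the oxygen, since it and that nitrogen are both hydrogen-bond acceptors), and that part of this contact would go on the way to the saddle, adding to the barrier. With nothing around the complex, it gave no reward to the charge building toward Br4. It pictured the end as a crowded higher-valent copper species whose new bonds failed to repay the broken bond and the oxidation penalty, which made the step clearly uphill. It therefore placed the saddle late, with Cu5-C3 almost formed and C3-Br4 well stretched.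

B: OrbMol v2 aims to copy ωB97M-V/def2-TZVPD, and a small network taught at this level on like steps corrected its electronic energies. The complex was taken as a singlet throughout. Energies are gas-phase electronic energy, counted from the starting minimum. The path climbs to a saddle point 14.9 kcal/mol above the start. Only one starting arrangement and conformer of the partners was followed. The second minimum sits 9.0 kcal/mol above the first. That end faces a return barrier of 5.9 kcal/mol.

A: How did the energy forecast fare?

B: The guess of 32.0 kcal/mol for the barrier lay 17.1 kcal/mol too high. On end minus start the forecaster offered 17.0 kcal/mol, which is 8.0 kcal/mol too high.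

A: And the bond that breaks?

B: At the transition state C3-Br4 measures 2.19 Å; it is 1.90 Å in the first minimum and 2.83 Å in the second minimum. The guess of 2.15 Å for C3-Br4 at the transition state proved 0.04 Å too short.

A: The new bond to carbon?

B: At the transition state Cu5-C3 is 2.06 Å, in the second minimum 1.90 Å. The guess for Cu5-C3 in the transition state, 1.98 Å, was 0.08 Å too short.

A: What of the bromine and the amide nitrogen on the metal?

B: At the saddle point Cu5-Br4 is 2.36 Å, in the second minimum 2.30 Å. Cu5-N2 is 1.98 Å in the transition state and 1.92 Å in the second minimum.

A: The angles at the metal?

B: The angle C3-Cu5-Br4 is 59° at the saddle point and 84° in the second minimum. The angle N2-Cu5-C3 is 96° at the saddle point and 85° in the second minimum.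

A: And the amine hydrogen H6 beside the carbonyl oxygen O1?

B: The contact H6···O1 is 1.9 Å in the first minimum, 1.8 Å at the saddle and 1.8 Å in the second minimum. At the end of this step one nitrogen of the chelating ligand is held only loosely by copper.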